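The first thought of a forecaster on seeing these two structures would be to ask how their ends can meet. The drawing is `C[C:6]#[N+:9][CH2-:3].FC(F)[C:1]1=[CH:7]CCCC1>>C[C:6]1=[N:9][CH2:3][C@:1]2(C(F)F)CCCC[C@H:7]12`. As drawn, from left to right, this step is a 1,3-dipolar cycloaddition of a nitrile ylide to an alkene. Partner A is `[CH2-:3][N+:9]#[C:6]C`, which bears C3, C6 and N9, and partner B is `FC(F)[C:1]1=[CH:7]CCCC1`, which bears C1 and C7.

In partner A the methylene end C3 is bound to N9, and N9 is bound to C6, which carries a methyl group. In partner B, C1 and C7 are the two carbons of the ring double bond; C1 bears the difluoromethyl group and C7 bears one hydrogen. Two bonds form, C6-C7 and C3-C1, while C7-C1 drops to a single bond and C6-N9 drops from a triple to a double bond. The product `CC1=NC[C@]2(C(F)F)CCCC[C@H]12` holds a five-membered ring fused to the six-membered ring of partner B.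

The forecaster pictured partner A as rich in electrons with a high-lying frontier orbital, and it reasoned that donation into partner B would control the step. The forecaster thought that the difluoromethyl group on C1 would strengthen that donation and lower the barrier. It reasoned that the substitution at C1 should cost something in return. The forecaster assumed that this dipole would be highly reactive, and it concluded that the barrier would follow from that balance. The forecaster expected C3-C1 to be the longer of the two partial bonds, since that bond would reach the substituted carbon. C6-C7 should then be the shorter partial bond, since C7 would offer the easier approach. The forecaster judged that the transition state would be central, with both partial bonds shortened and the dipole already bent.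

The calculation finds a saddle point with a single imaginary frequency of 336i cm-1. Its two new contacts are the natural place to begin. The contact to the ring carbon that bears hydrogen shows C6-C7 measuring 2.38 Å at the transition state. The forecast of 2.20 Å for C6-C7 turned out 0.18 Å too short. On the side of the difluoromethyl group, the optimised structure has C3-C1 measuring 2.50 Å. The forecast of 2.40 Å for C3-C1 turned out 0.10 Å too short, which counts as a hit. The motion across the saddle point involves both contacts: of the stretching of the two forming bonds in the imaginary mode, C6-C7 makes up 38%, and of the stretching of the two forming bonds in the imaginary mode, C3-C1 makes up 62%. The finished ring has C6-C7 measuring 1.53 Å at the product end of the path and C3-C1 measuring 1.55 Å.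

Lengths alone leave open how far each bond has come, and for that question bond orders are Wiberg bond orders in the IAO basis and charges are IAO charges, at B3LYP-D3(BJ)/def2-SVP. The optimised saddle point carries a C6-C7 bond order of 0.26 at the transition state and a C3-C1 bond order of 0.22. Two further bonds of the path appear there with a C7-C1 bond order of 1.59 and a C3-N9 bond order of 1.44. C6-C7 stands at 26% of its change in bond order, and C3-C1 stands at 23% of its change in bond order. On average the two forming bonds stand at 25% of their change in bond order. The blind forecast that the transition state would be central does not hold: the transition state is early. Along the path the bonds change in one stage, and along the path C6-C7 and C3-C1 change together.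

Electrons move between the partners as well: partner A has given up 0.13 e of charge at the transition state, and partner B has taken up 0.13 e of charge at the transition state. Among the orbitals of the separated molecules, the gap from the HOMO of partner B to the LUMO of partner A at B3LYP-D3(BJ)/def2-SVP, 7.0 eV, is larger than the gap from the HOMO of partner A to the LUMO of partner B at B3LYP-D3(BJ)/def2-SVP, 5.2 eV.

Turning to energies, unless the sentence names something else, read every energy as electronic energy at ωB97M-V/def2-TZVP on geometries from B3LYP-D3(BJ)/def2-SVP in the gas phase and every barrier as measured from the separated molecules. Deforming the two partners has its cost: the electronic distortion energy of partner A at B3LYP-D3(BJ)/def2-SVP in the gas phase, 11.6 kcal/mol, is larger than that of partner B, 7.6 kcal/mol. Set against that stands their interaction: the 11.6 kcal/mol of electronic energy to distort partner A, the 7.6 kcal/mol of electronic energy to distort partner B and the electronic interaction energy of -14.3 kcal/mol between them add up to the barrier of 4.9 kcal/mol in electronic energy above the separated molecules at B3LYP-D3(BJ)/def2-SVP in the gas phase. For the whole step the calculation arrives at a -76.8 kcal/mol reaction energy in electronic energy between the separate, relaxed molecules of the two sides at ωB97M-V/def2-TZVP//B3LYP-D3(BJ)/def2-SVP in the gas phase. The height of the barrier remains: keeping the structures of the saddle point and of the minima on both sides as B3LYP-D3(BJ)/def2-SVP gave them, the barrier in electronic energy above the separated molecules in the gas phase is 4.9 kcal/mol at B3LYP-D3(BJ)/def2-SVP, 12.7 kcal/mol at B3LYP/6-31G(d), 4.1 kcal/mol at PBE0-D3(BJ)/def2-SVP, 7.2 kcal/mol at ωB97X-D/def2-SVP and 8.6 kcal/mol at ωB97M-V/def2-TZVP. The blind forecast of 11.0 kcal/mol for the barrier in electronic energy above the separated molecules at ωB97M-V/def2-TZVP//B3LYP-D3(BJ)/def2-SVP in the gas phase turned out 2.4 kcal/mol too high.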